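Read from the structures, the case is `C[C:6]1=[CH:4][C:9](=O)[C@:1]1(C)c1ccoc1>>C/[C:6]([CH:4]=[C:9]=O)=[C:1](/C)c1ccoc1`. The four-membered ring on the left holds C1, C4, C6 and C9, and this ring makes the reactant a cyclobutenone. C1 is a quaternary carbon: it bears a methyl group and a furan ring, joined through a furan carbon that has no bond to the furan oxygen, and its remaining two bonds run to C6 and C9. C9 is the carbonyl carbon, bonded within the ring to C4 and C1. C4 carries one hydrogen and is doubly bonded to C6, which bears the other methyl group. The carbonyl group therefore has the alkene carbon C4 on one side and the quaternary C1 on the other.

On the right the ring is gone, and no atom has been added or removed: reactant and product are isomers. C9 and C1 share no bond in the drawn product, so C9-C1 breaks. C9 keeps its oxygen and C9-C4 rises to a double bond, which gives the ketene unit of the product. C4-C6 drops to a single bond, and C6-C1 rises to a double bond. The former ring atoms thus form an open chain running from C1 through C6 and C4 to C9. Both methyl groups stay on their carbons and the furan ring stays on C1. C1 is a stereocentre in the drawn reactant, with four different groups on it; the drawn product has no stereocentre, and its C6-C1 double bond has the two methyl groups trans to each other. The furan ring thus stands on the same side of that double bond as the methyl group on C6.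

How high is the barrier to this ring opening?

Each number in a solvent rests on single points at the gas-phase geometries, in electronic energy at B3LYP-D3(BJ)/def2-SVP, and is set against the gas phase; the barrier is counted from the minimum at the reactant end of the path; up to 0.5 kcal/mol counts as about the same. The ring opening has a barrier of 25.1 kcal/mol in the gas phase in the calculation. Acetonitrile raises the barrier by 1.8 kcal/mol in the conductor-like model and raises it by 1.8 kcal/mol in SMD. Toluene raises the barrier by 1.0 kcal/mol in the conductor-like model and raises it by 1.0 kcal/mol in SMD. In the conductor-like model the barrier comes out 0.8 kcal/mol higher in acetonitrile than in toluene. The charges are IAO charges. The labelled atoms are C1, C4, C6 and C9, the carbons of the drawn ring, and the bonds that change at them are C9-C1, C9-C4, C4-C6 and C6-C1. Signs aside, the labelled atoms bear 0.14 e more charge at the transition state than at the reactant end of the path. Take 100 steps computed alike whose labelled atoms bear over 0.10 e more charge, signs aside, at the transition state: acetonitrile in the conductor-like model lowers the barrier in 64 of them, leaves it about the same in 21 and raises it in 15; this step is among the 15 with the higher barrier; in SMD acetonitrile raises this step's barrier.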